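Question: for the step `Fc1ccc([C:7]#[N+:4][CH2-:1])cc1.C[C:5]#[C:3]c1ccco1>>C[C:5]1=[C:3](c2ccco2)[C:7](c2ccc(F)cc2)=[N:4][CH2:1]1`, which bonds change between which atoms, and what does its barrier come to in two kinds of calculation on one set of geometries, set among the steps of its class?

Two bonds have to be made, C7-C3 and C1-C5, and none has to be broken. As drawn, from left to right, this step is a 1,3-dipolar cycloaddition of a nitrile ylide to an alkyne. The nitrile ylide is `Fc1ccc([C:7]#[N+:4][CH2-:1])cc1`. Its C1 is a methylene end with two hydrogens and a formal negative charge, bonded to N4, which carries the formal positive charge and a triple bond to C7. C7 bears a phenyl ring with a fluorine para to it. The alkyne is `C[C:5]#[C:3]c1ccco1`. Its C5 bears a methyl group, and its C3 bears a furan ring, attached through the ring carbon next to the oxygen. Each end of the ylide meets a differently substituted alkyne carbon: the aryl-bearing C7 goes to the furan-bearing C3, and the methylene C1 goes to the methyl-bearing C5. The product `C[C:5]1=[C:3](c2ccco2)[C:7](c2ccc(F)cc2)=[N:4][CH2:1]1` holds a new five-membered ring of C1, N4, C7, C3 and C5, with no formal charge left. In that ring the C3-C5 triple bond has become a double bond, the triple bond from C7 has become a carbon-nitrogen double bond, and C1 is a methylene group between N4 and C5.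

Counted from the separated molecules: electronic energies, gas phase, geometries from B3LYP-D3(BJ)/def2-SVP throughout. From M06-2X/def2-TZVP to ωB97M-V/def2-TZVP this step's barrier goes from 8.9 kcal/mol to 8.1 kcal/mol: by -0.8 kcal/mol. For that change the class's median is -0.4 kcal/mol over 143 steps computed alike; eight of ten lie between -0.7 kcal/mol and 0.0 kcal/mol; this step lies under the lower end of that span. The class's median move is small, -0.4 kcal/mol, so it is the allowance that counts; what carries over to a next step computed alike is the barrier at M06-2X/def2-TZVP plus the class's median, with an allowance of 0.4 kcal/mol, as an estimate of the barrier at ωB97M-V/def2-TZVP: of the steps counted, eight of ten or more bear that out. This step itself: 8.9 kcal/mol at M06-2X/def2-TZVP against 8.1 kcal/mol at ωB97M-V/def2-TZVP, 0.8 kcal/mol apart; with the median added 8.5 kcal/mol, 0.4 kcal/mol apart: within the allowance; that allowance is the span's longer side from the median: a step can lie beyond the end nearer the median and within the allowance. This step belongs to the 143 steps counted.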